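`[CH:1]#[N+:8][NH-:4].CC(C)C[CH:2]=[C:9](C)C`

The ring to watch has five atoms, C1, N8, N4, C9 and C2, and the step as drawn is `[CH:1]#[N+:8][NH-:4].CC(C)C[CH:2]=[C:9](C)C>>CC(C)C[C@@H:2]1[CH:1]=[N:8][NH:4][C:9]1(C)C`. As drawn, from left to right, this step is a 1,3-dipolar cycloaddition of a nitrile imine to an alkene. Partner A is `[CH:1]#[N+:8][NH-:4]`, which bears C1, N4 and N8, and partner B is `C[C:9](C)=[CH:2]CC(C)C`, which bears C2 and C9.

Reading the drawing: C1-C2 forms and N4-C9 forms, and these two new bonds close the ring. C2-C9 drops to a single bond, and C1-N8 is drawn triple on the left and double on the right. Neighbours: C1 and N4 each carry one hydrogen, C2 carries one hydrogen and an isobutyl group, and C9 carries two methyl groups. The two alkene carbons are therefore substituted differently, and each one meets a different end of partner A. Open questions: how long are the new bonds at the saddle point, how far has each come, which orbital pairing lies closer, what does bending each partner cost, how high is the barrier, and where does the step end?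

Geometry comes up now. The optimised saddle point has C1-C2 at 2.23 Å and N4-C9 at 2.54 Å at the transition state. Compare C1-C2 measuring 1.51 Å at the product end of the path and N4-C9 measuring 1.49 Å.

For progress, bond orders are Wiberg bond orders in the IAO basis, at B3LYP-D3(BJ)/def2-SVP. The bond order of N4-C9 at the transition state, 0.17, is smaller than that of C1-C2, 0.28. The old multiple bonds show a bond order of 1.60 for C2-C9 at the transition state and a bond order of 2.08 for C1-N8. The two forming bonds have made 23% of their change in bond order on average. Placing that point on the path, the saddle point is early. The path runs in one stage.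

For the energies, unless the sentence names something else, read every energy as electronic energy at ωB97M-V/def2-TZVP on geometries from B3LYP-D3(BJ)/def2-SVP in the gas phase and every barrier as measured from the complex of the two partners.

Which orbital pairing lies closer? The gap from the HOMO of partner B to the LUMO of partner A at B3LYP-D3(BJ)/def2-SVP, 5.6 eV, is smaller than the gap from the HOMO of partner A to the LUMO of partner B at B3LYP-D3(BJ)/def2-SVP, 7.0 eV.

What does it cost to bend each partner into shape? The electronic distortion energy of partner A at B3LYP-D3(BJ)/def2-SVP in the gas phase, 12.4 kcal/mol, is larger than that of partner B, 5.7 kcal/mol. Set against that cost is an electronic interaction energy of -11.5 kcal/mol between the two distorted partners at the transition state at B3LYP-D3(BJ)/def2-SVP in the gas phase.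

How high is the climb? The calculation gives a 13.7 kcal/mol barrier at ωB97M-V/def2-TZVP//B3LYP-D3(BJ)/def2-SVP in the gas phase, in electronic energy, above the complex of the two partners.

And where does the step end? Once the ring is closed, the calculation arrives at a reaction energy of -64.2 kcal/mol at ωB97M-V/def2-TZVP//B3LYP-D3(BJ)/def2-SVP in the gas phase, in electronic energy, between the minima at the two ends of the path.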